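The groups at the reacting atoms can be read off `CC(=O)[N-:5][N+:1](C)=[CH2:4].N#CC[C:8]#[CH:9]>>CC(=O)[N:5]1[N:1](C)[CH2:4][CH:9]=[C:8]1CC#N`. The step drawn here, read from left to right, is a 1,3-dipolar cycloaddition of an azomethine imine to an alkyne. In the azomethine imine `[CH2:4]=[N+:1](C)[N-:5]C(C)=O`, C4 is a methylene carbon joined by a double bond to N1, which bears a methyl group and a formal positive charge. N1 is also bonded to N5, which bears a formal negative charge and an acetyl group. The alkyne `[CH:9]#[C:8]CC#N` has its triple bond between C8 and C9. C9 is the terminal carbon and carries one hydrogen, while C8 carries a cyanomethyl group. Two bonds form: C4-C9 joins the methylene end of the azomethine imine to the terminal alkyne carbon, and N5-C8 joins the acetyl-bearing nitrogen to the substituted alkyne carbon. C4-N1 drops to a single bond, and C9-C8 drops from a triple to a double bond. In the product `CC(=O)[N:5]1[C:8](CC#N)=[CH:9][CH2:4][N:1]1C`, N5, N1, C4, C9 and C8 make up a ring of five atoms, and neither nitrogen carries a formal charge. Nothing was optimised in a solvent model: the gas-phase geometries are kept, and the energy in such a model is computed on them as they are; the level is B3LYP-D3(BJ)/def2-SVP throughout, and the kind of energy is electronic; a barrier is counted from the separated molecules. From the gas phase to a conductor-like polarizable continuum model of acetonitrile this step's barrier goes from 8.5 kcal/mol to 10.6 kcal/mol: the change of medium shifts the barrier by +2.1 kcal/mol. Taking the 187 counted steps of the class together, the median of the shifts is +3.1 kcal/mol, and +1.7 kcal/mol to +5.7 kcal/mol is the span of eight in ten; this step, itself counted, lies within that span. If a further step of this class is in question, the class's rule gives that step's barrier in the conductor-like model of acetonitrile as the one in the gas phase plus 3.1 kcal/mol; the margin that goes with the estimate is 2.6 kcal/mol, the span's greatest distance from the median; the margin is on the shift alone, not on how true the continuum model is; the margin of this class is larger than half of its median shift (2.6 kcal/mol against 3.1 kcal/mol): in eight of ten counted steps the barrier shifts the same way, by +1.7 kcal/mol at one end and +5.7 kcal/mol at the other. Taking this step as the case, 8.5 kcal/mol plus 3.1 kcal/mol is 11.6 kcal/mol; computed in the conductor-like model of acetonitrile, the barrier is 10.6 kcal/mol, so that 1.0 kcal/mol lies between the two, inside the margin; with nothing added the gap would be 2.1 kcal/mol.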